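Student: In `C=C(C)C(O)C(=O)OC`, which bonds have to change to give `O=C=CO` and `C=C(C)OC`, and what does that cost?

Let us read the labelled reactant, `C=[C:1](C)[CH:2](O)[C:5](=O)[O:4]C`. C1 is the inner carbon of a double bond to a methylene end, and it carries a methyl group. Its third neighbour is C2, which bears a hydroxyl group and one hydrogen. C2 is bonded to the ester carbon C5, and C5 holds the carbonyl oxygen and the methoxy oxygen O4. In the products O4, with its methyl group, sits on C1, while C2 and C5 stay joined in the other molecule. So C1-O4 forms, C2-C1 breaks and C5-O4 breaks. The drawn C2-C5 bond rises to a double bond. The four labelled atoms, C1, C2, C5 and O4, make up the ring of four atoms at the transition state. What do the three bonds measure there, and how far has each come?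

The energies are electronic energies at B3LYP-D3/TZVP in the gas phase, each side as the set optimised it, each molecule on its own: the energies and the saddle point come from the RGD1 data set, which assigned the saddle point to this reaction with a trained classifier and reports no path followed from it at a DFT level. Ours are the bond orders (Wiberg, IAO basis) and the IAO charges, at B3LYP-D3(BJ)/def2-SVP on the set's geometries.

The optimised saddle point shows lengths of 1.74 Å for C1-O4 and 2.24 Å for C2-C1 and 1.49 Å for C5-O4 at the transition state. On the two bonds that break, the bond order of C5-O4 at the transition state, 0.76, is larger than that of C2-C1, 0.32. Expressed as shares, C2-C1 has made 68% of its change in bond order at the transition state, and C5-O4 has made 32% of its change in bond order. For the new bond to oxygen, C1-O4 has made 47% of its change in bond order. Comparing the two bonds at C1, at the transition state, C1-O4 is less advanced than C2-C1. The bond that stays in the ring appears as C2-C5 with a bond order of 1.27 at the transition state. Does the saddle point look like the reactant or like the products? As a whole, on average the three forming and breaking bonds stand at 49% of their change in bond order at the transition state, and this is a central transition state.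

Now to your second question, the cost. The calculation finds a 96.8 kcal/mol barrier above the reactant. How do the two sides compare? The computed balance is a reaction energy that comes to 57.8 kcal/mol. For the way back, where the two product molecules rebuild the ester, there is a reverse barrier above the separate products that comes to 38.9 kcal/mol.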